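Reaction as drawn, reacting atoms labelled: `CC/[CH:6]=[N+:1](/C)[O-:7].CC/[CH:2]=[CH:8]/C=O>>CC[C@@H:6]1[N:1](C)[O:7][C@H:2](CC)[C@H:8]1C=O`. Start with what hangs on those atoms. C6 carries an ethyl group and a double bond to N1. N1 bears a methyl group and the formal positive charge, and O7 on N1 bears the formal negative charge. In the other partner, C2 carries an ethyl group, C8 carries the formyl group, and a double bond joins C8 to C2. Two bonds form here: C6-C8 and O7-C2. C6-N1 drops to a single bond, and C8-C2 drops to a single bond. C6, N1, O7, C2 and C8 end up in a five-membered ring.

The step drawn here, read from left to right, is a 1,3-dipolar cycloaddition of a nitrone to an alkene.

From the structures alone, how high should the climb be? The forecaster reasoned that the barrier would pay for lost conjugation in both partners. It thought that the ethyl groups on C6 and C2 would add to the cost by sitting near each other and near the methyl on N1. The forecaster expected a barrier above that of an unsubstituted pair. It assumed that the gas phase would offer no stabilization either. For the overall step, the forecaster reasoned that trading two pi bonds for two sigma bonds would release energy. It expected a smaller release than with a plain alkene partner because conjugation would be lost and the product would be tightly packed.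

Now, which number is the barrier? Convention for everything below: unless something else is named, an energy here is an electronic energy at ωB97M-V/def2-TZVP on geometries from B3LYP-D3(BJ)/def2-SVP in the gas phase and a barrier is counted from the separated molecules. The calculation gives a 7.5 kcal/mol barrier above the separated molecules, in electronic energy at ωB97M-V/def2-TZVP//B3LYP-D3(BJ)/def2-SVP in the gas phase. The blind forecast of 15.5 kcal/mol for the barrier in electronic energy above the separated molecules at ωB97M-V/def2-TZVP//B3LYP-D3(BJ)/def2-SVP in the gas phase lies 8.0 kcal/mol over the calculated value.

Next, the other starting point: the same saddle point carries a 13.8 kcal/mol barrier above the complex of the two partners, in electronic energy at ωB97M-V/def2-TZVP//B3LYP-D3(BJ)/def2-SVP in the gas phase. The distance between the two zeros has its own figure at the level of the geometries: counted from the complex of the two partners the barrier in electronic energy at B3LYP-D3(BJ)/def2-SVP in the gas phase is 9.5 kcal/mol higher than counted from the separated molecules. One caution: in a basis of this size each partner borrows the other's basis functions once the two are close, which lowers the complex and the transition state by a few kcal/mol against the separated molecules (basis-set superposition).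

Keep the structures fixed and vary the method next. On the geometries optimised at B3LYP-D3(BJ)/def2-SVP, the saddle point's and those of the minima on both sides, the barrier in electronic energy above the separated molecules in the gas phase comes to 2.6 kcal/mol at B3LYP-D3(BJ)/def2-SVP, 11.4 kcal/mol at B3LYP/6-31G(d), 6.6 kcal/mol at PBE0-D3(BJ)/def2-TZVP and 7.5 kcal/mol at ωB97M-V/def2-TZVP. Level by level, set against B3LYP-D3(BJ)/def2-SVP, B3LYP/6-31G(d)//B3LYP-D3(BJ)/def2-SVP raises the barrier, counted from the separated molecules, by 8.8 kcal/mol; both barriers are in electronic energy in the gas phase. Likewise, set against B3LYP-D3(BJ)/def2-SVP, PBE0-D3(BJ)/def2-TZVP//B3LYP-D3(BJ)/def2-SVP raises the barrier, counted from the separated molecules, by 4.0 kcal/mol; both barriers are in electronic energy in the gas phase.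

The continuum media come last. The barrier, counted from the separated molecules, rises by 4.3 kcal/mol on the way from the gas phase into a conductor-like polarizable continuum model of acetonitrile, at B3LYP-D3(BJ)/def2-SVP, in electronic energy, and the barrier, counted from the separated molecules, rises by 4.2 kcal/mol on the way from the gas phase into the SMD (solvation model based on density) continuum model of acetonitrile, at B3LYP-D3(BJ)/def2-SVP, in electronic energy. Then the barrier, counted from the separated molecules, rises by 2.3 kcal/mol on the way from the gas phase into a conductor-like polarizable continuum model of toluene, at B3LYP-D3(BJ)/def2-SVP, in electronic energy, and the barrier, counted from the separated molecules, rises by 3.0 kcal/mol on the way from the gas phase into the SMD (solvation model based on density) continuum model of toluene, at B3LYP-D3(BJ)/def2-SVP, in electronic energy.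

Where does the step lead? The calculation arrives at a reaction energy that comes to -31.1 kcal/mol between the separate, relaxed molecules of the two sides, in electronic energy at ωB97M-V/def2-TZVP//B3LYP-D3(BJ)/def2-SVP in the gas phase. The blind forecast of -21.0 kcal/mol for the reaction energy in electronic energy between the separate, relaxed molecules of the two sides at ωB97M-V/def2-TZVP//B3LYP-D3(BJ)/def2-SVP in the gas phase lies 10.1 kcal/mol over the calculated value. The path shows a reaction energy that comes to -23.9 kcal/mol between the minima at the two ends of the path, in electronic energy at ωB97M-V/def2-TZVP//B3LYP-D3(BJ)/def2-SVP in the gas phase. Then comes a reaction energy that comes to -16.5 kcal/mol between the minima at the two ends of the path, in electronic energy at B3LYP-D3(BJ)/def2-SVP in the gas phase.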